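The reactant `C[C:3]1=[C:4](c2ccccc2F)[CH2:9][O:6][S@:5](=O)[CH2:7]1` is a six-membered ring of C3, C4, C9, O6, S5 and C7. C3 and C4 are joined by a double bond. C3 carries a methyl group, and C4 carries a phenyl ring with a fluorine on the carbon next to the point of attachment. Next to C4 stands C9, a methylene group bonded to O6. Next to C3 stands C7, a methylene group bonded to S5. S5 is the sulfur of the ring, and it bears a further oxygen outside the ring.

The step to follow is `C[C:3]1=[C:4](c2ccccc2F)[CH2:9][O:6][S@:5](=O)[CH2:7]1>>C[C:3]([C:4](c1ccccc1F)=[CH2:9])=[CH2:7].O=[S:5]=[O:6]`.

As drawn, from left to right, this step is a retro-hetero-Diels-Alder loss of sulfur dioxide from a sultine to a diene.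

Two bonds break, C7-S5 and C9-O6, and each of them is a ring bond that ends at a methylene carbon. Read off the drawing, C7-C3 and C4-C9 rise to double bonds, C3-C4 drops to a single bond and O6-S5 rises to a double bond. On the right-hand side the ring is gone: the carbon chain stands as the diene `C=C(C)C(=C)c1ccccc1F`, with the methyl group and the fluorinated phenyl ring still in place, and the sulfur stands with its two oxygens as `O=S=O`.

The path is told by its energy and by the two breaking bonds. Unless something else is named, an energy here is an electronic energy at B3LYP-D3(BJ)/def2-SVP in the gas phase, and a barrier is counted from the minimum at the reactant end of the path. The path computed for this step runs through the exo saddle point, though the endo one is lower in energy. Further, by bond order is meant the Wiberg bond order in the IAO basis. In the calculation, the bonds to take are C7-S5, at the sulfur, and C9-O6, at the methylene carbon beside C4. 24% into the stretch of the path in which the bonds change, the electronic energy at B3LYP-D3(BJ)/def2-SVP in the gas phase stands at 14.1 kcal/mol above the minimum at the reactant end of the path; C7-S5 is 2.20 Å long (bond order 0.58), C9-O6 is 1.71 Å long (0.70).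

Where does the transition state lie? The transition state comes at 41% of the stretch of the path in which the bonds change. Judged by how far the bond changes have come at the transition state, 55% on average (under 40% early, over 60% late), the transition state is central; the per cent of the stretch says where it lies on the way, which is another measure.

How high does it stand? The calculation gives an 18.9 kcal/mol barrier in electronic energy above the minimum at the reactant end of the path at B3LYP-D3(BJ)/def2-SVP in the gas phase. Beside it stands a 24.4 kcal/mol barrier in electronic energy above the minimum at the reactant end of the path at ωB97M-V/def2-TZVP//B3LYP-D3(BJ)/def2-SVP in the gas phase.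

The two breaking bonds end on O6 and S5, atoms that are bonded to each other in the ring. Do these two bonds change one after the other, or in the same stretch? Along the path C9-O6 and C7-S5 change together. Along the path the bonds change in one stage. C9-O6 is half changed at 38% of the stretch of the path in which the bonds change, and C7-S5 is half changed at 39% of that stretch.

Beyond the transition state, C7-S5 and C9-O6 are again the bonds to read. 74% into the stretch of the path in which the bonds change, the electronic energy at B3LYP-D3(BJ)/def2-SVP in the gas phase stands at 13.0 kcal/mol above the minimum at the reactant end of the path; C7-S5 is 2.58 Å long (bond order 0.17), C9-O6 is 2.40 Å long (0.10).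

The point at 74% of that stretch is not the path's end: its energy stands 5.8 kcal/mol above the minimum at the product end of the path. Computed for the step is a reaction energy of 7.2 kcal/mol in electronic energy between the minima at the two ends of the path at B3LYP-D3(BJ)/def2-SVP in the gas phase.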